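What do the two molecules in this step look like, and which bonds are new once they have joined?

Begin with the groups at the reacting atoms in the drawing, `N#CC[N:4]=[N+:8]=[N-:9].CCO[C:6](C)=[CH2:7]>>CCO[C@@:6]1(C)[N:9]=[N:8][N:4](CC#N)[CH2:7]1`: a cyanomethyl group sits on N4, one end of the azide, while an ethoxy group and a methyl group sit on C6 of the alkene, whose other carbon, C7, is a methylene end. As drawn, from left to right, this step is a 1,3-dipolar cycloaddition of an azide to an alkene.

On the left stand two separate molecules. The first is an open chain of three nitrogens, N4, N8 and N9, with a formal plus charge on N8 and a formal minus charge on N9. The second has its double bond between C6 and C7, and the ethoxy oxygen is bonded directly to C6.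

On the right stands one molecule, a ring of five atoms, three of them nitrogen and two carbon. Two bonds are new: N4-C7 forms, joining the cyanomethyl-bearing nitrogen to the methylene end, and N9-C6 forms, joining the terminal nitrogen to the ethoxy-bearing carbon. What is gone is one bond from each of two double bonds: C7-C6 drops to a single bond, and N4-N8 drops to a single bond. The formal charges of the azide are gone as well. C6 carries the oxygen, the methyl group, N9 and C7, and the product is drawn with a defined configuration at that centre.

All energies are electronic energies in the gas phase; reaction energies are differences between the separate, relaxed molecules of the two sides; only the level of the energy changes: the geometries are those of B3LYP-D3(BJ)/def2-SVP. This step's reaction energy reads -21.1 kcal/mol at B3LYP/def2-SVP and -28.5 kcal/mol at B3LYP-D3(BJ)/def2-SVP, a shift of -7.4 kcal/mol. Within the class, over 636 counted steps, shifts run from -9.2 kcal/mol to -6.0 kcal/mol in eight cases of ten, with a median of -7.5 kcal/mol; this step is among those counted and lies inside that span. As to a further step of the class, take 7.5 kcal/mol off its reaction energy at B3LYP/def2-SVP to estimate the one at B3LYP-D3(BJ)/def2-SVP, give or take 1.7 kcal/mol (how far the span above reaches from its median); the margin tells how well the one level can stand in for the other in this class, not how accurate either is. For this step the rule yields -21.1 kcal/mol less 7.5 kcal/mol, that is -28.6 kcal/mol; the calculation at B3LYP-D3(BJ)/def2-SVP has -28.5 kcal/mol, a gap of 0.1 kcal/mol, inside the margin.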